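`CC(=O)O/[CH:7]=[CH:2]/[CH:5]=[CH2:8].C[C:9](c1ccco1)=[S:1]`

Two new bonds have to be made here, C8-C9 and C7-S1, so look at the drawn reaction, `CC(=O)O/[CH:7]=[CH:2]/[CH:5]=[CH2:8].C[C:9](c1ccco1)=[S:1]>>CC(=O)O[C@@H:7]1[CH:2]=[CH:5][CH2:8][C@:9](C)(c2ccco2)[S:1]1`. On the left you have an open chain of four carbons, with the acetoxy group on C7 and a methylene end at C8. Beside it stands a thiocarbonyl group, with C9 bearing a methyl group and a furan ring. What gets undone? C2-C7 drops to a single bond, C8-C5 drops to a single bond and C9-S1 drops to a single bond, while C5-C2 rises to a double bond. Walk around the product and you count a ring of six atoms: S1, C7, C2, C5, C8 and C9.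

The step drawn here, read from left to right, is a hetero-Diels-Alder reaction of a diene with a thiocarbonyl compound.

The saddle point that the calculation locates is the endo one, with the reacting atoms in a ring of six atoms. Now, how high is the barrier of this step? Is that one number, or several? And how far apart do the candidates stand? You need a convention before you can quote anything. The level is ωB97M-V/def2-TZVP//B3LYP-D3(BJ)/def2-SVP in the gas phase, the energies are given in electronic energy and a barrier is counted from the separated molecules, unless something else is named.

On that convention, the step carries a 12.8 kcal/mol barrier in electronic energy above the separated molecules at ωB97M-V/def2-TZVP//B3LYP-D3(BJ)/def2-SVP in the gas phase. Keep the same saddle point and change only the kind of energy. Take in zero-point energy, and you have a 14.3 kcal/mol barrier in electronic energy with zero-point energy above the separated molecules at ωB97M-V/def2-TZVP//B3LYP-D3(BJ)/def2-SVP in the gas phase. Go on to enthalpy, and the calculation gives a 13.6 kcal/mol barrier in enthalpy above the separated molecules at ωB97M-V/def2-TZVP//B3LYP-D3(BJ)/def2-SVP in the gas phase. What about free energy? Here you meet a 27.9 kcal/mol barrier in free energy (harmonic, 1 atm) above the separated molecules at ωB97M-V/def2-TZVP//B3LYP-D3(BJ)/def2-SVP in the gas phase. Change the treatment of the low modes, and you get a 29.0 kcal/mol barrier in free energy (low modes after Grimme, 1 atm) above the separated molecules at ωB97M-V/def2-TZVP//B3LYP-D3(BJ)/def2-SVP in the gas phase.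

One more choice remains. A standard state is the fixed concentration at which each dissolved species is counted in its free energy. Switch to it, and the first free energy becomes a 26.0 kcal/mol barrier in free energy (harmonic, 1 M) above the separated molecules at ωB97M-V/def2-TZVP//B3LYP-D3(BJ)/def2-SVP in the gas phase. The second becomes a 27.1 kcal/mol barrier in free energy (low modes after Grimme, 1 M) above the separated molecules at ωB97M-V/def2-TZVP//B3LYP-D3(BJ)/def2-SVP in the gas phase.

What if you keep the geometries and change the method? Level after level on the same structures (the saddle point and the minima on both sides, from B3LYP-D3(BJ)/def2-SVP), the barrier in electronic energy above the separated molecules in the gas phase reads 7.9 kcal/mol at B3LYP-D3(BJ)/def2-SVP, 10.4 kcal/mol at M06-2X/6-311+G(d,p), 6.0 kcal/mol at PBE0-D3(BJ)/def2-SVP, 9.0 kcal/mol at PBE0-D3(BJ)/def2-TZVP and 12.8 kcal/mol at ωB97M-V/def2-TZVP. Take them against the geometry's own level, one at a time. First, set against B3LYP-D3(BJ)/def2-SVP, M06-2X/6-311+G(d,p)//B3LYP-D3(BJ)/def2-SVP raises the barrier, counted from the separated molecules, by 2.5 kcal/mol; both barriers are in electronic energy in the gas phase. Next, set against B3LYP-D3(BJ)/def2-SVP, PBE0-D3(BJ)/def2-SVP//B3LYP-D3(BJ)/def2-SVP lowers the barrier, counted from the separated molecules, by 1.9 kcal/mol; both barriers are in electronic energy in the gas phase. Last, set against B3LYP-D3(BJ)/def2-SVP, PBE0-D3(BJ)/def2-TZVP//B3LYP-D3(BJ)/def2-SVP raises the barrier, counted from the separated molecules, by 1.1 kcal/mol; both barriers are in electronic energy in the gas phase.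

And if you surround the molecules with a continuum? Going from the gas phase to a conductor-like polarizable continuum model of acetonitrile at B3LYP-D3(BJ)/def2-SVP, in electronic energy, moves the barrier, counted from the separated molecules, by 1.0 kcal/mol: the two values count as about the same. Try a second medium: going from the gas phase to a conductor-like polarizable continuum model of toluene at B3LYP-D3(BJ)/def2-SVP, in electronic energy, moves the barrier, counted from the separated molecules, by 0.5 kcal/mol: the two values count as about the same. Then, going from the gas phase to the SMD (solvation model based on density) continuum model of toluene at B3LYP-D3(BJ)/def2-SVP, in electronic energy, raises the barrier, counted from the separated molecules, by 1.2 kcal/mol.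

Where does the step lead? The path has a reaction energy that comes to -31.8 kcal/mol in electronic energy between the minima at the two ends of the path at ωB97M-V/def2-TZVP//B3LYP-D3(BJ)/def2-SVP in the gas phase. The step also shows a reaction energy that comes to -23.7 kcal/mol in electronic energy between the minima at the two ends of the path at B3LYP-D3(BJ)/def2-SVP in the gas phase.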